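In the bicycle `CO[C:2]1=[C:3](C)[C@@H:4]2[CH:10]=[C:5](C)[C@H:6]1[O:1][C:7]2=O` a methoxy group sits on C2 and a methyl group sits on each of C3 and C5, while C4, C6 and C10 each carry one hydrogen. C7 is a carbonyl carbon, bonded to O1 and to C4. The reaction as drawn is `CO[C:2]1=[C:3](C)[C@@H:4]2[CH:10]=[C:5](C)[C@H:6]1[O:1][C:7]2=O>>CO[c:2]1[cH:6][c:5](C)[cH:10][cH:4][c:3]1C.O=[C:7]=[O:1]`. As drawn, from left to right, this step is a retro-Diels-Alder loss of carbon dioxide from the bicyclic adduct of a 2-pyrone and an alkyne.

C4 and C6 are the bridgeheads of the reactant. Three bridges link them: C3 and C2, joined by a double bond; C10 and C5, also joined by a double bond; and C7 and O1, the ester bridge. Any two of the three bridges, with the bridgeheads, make up a six-membered ring, so the bicycle holds three such rings. The neighbours of the bridgeheads can be read off directly. C4 stands between C3, which bears a methyl group, and C10, which bears a hydrogen, and it holds the carbonyl carbon C7 as its third ring neighbour. C6 stands between C2, which bears the methoxy group, and C5, which bears a methyl group, and it holds the ring oxygen O1 as its third ring neighbour. Each end of the ester bridge thus sits on a bridgehead with a different set of neighbours.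

Two bonds break in this step, and none forms between atoms that were apart: C4-C7, a carbon-carbon bond, and C6-O1, a carbon-oxygen bond. These two bonds are the whole attachment of the ester bridge to the carbocycle. C7 and O1 leave with the carbonyl oxygen as the linear triatomic molecule `O=[C:7]=[O:1]`. In that molecule, O1-C7 rises to a double bond. The atoms C2, C3, C4, C10, C5 and C6 stay behind as the benzene ring of `CO[c:2]1[cH:6][c:5](C)[cH:10][cH:4][c:3]1C`. C4-C10, C4-C3, C5-C6 and C6-C2 are drawn single in the bicycle and become ring bonds of that benzene ring, as do C10-C5 and C3-C2, which are drawn double. Every substituent stays on its carbon: the methoxy group on C2 is ortho to the methyl group on C3 and meta to the methyl group on C5, and the two methyl groups stand para to each other.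

How far a bond has come means the share that it has made of its change in Wiberg bond order between the path's two ends; energies are electronic, at B3LYP-D3(BJ)/def2-SVP, in the gas phase, counted from the minimum at the reactant end of the path. The barrier comes to 15.6 kcal/mol, the reaction energy to -53.0 kcal/mol. The saddle point in numbers: C4-C7 1.71 Å (bond order 0.70) and C6-O1 1.93 Å (bond order 0.45). 37%: so far, on the mean, the two breaking bonds have come at the saddle point; over 372 steps of the class, computed alike, the median is 39%, and the middle eight tenths run from 36% to 41%: this step lies at the lower edge of that span, within a point of its end. Cut in two at their median reaction energy, -53.4 kcal/mol, these steps stand so: the more downhill half has its saddle points at a median of 39%, the other half at 39%: within a point of each other: in this class the two halves do not part; this step is of the less downhill half. Three classes, computed alike and ordered by their median reaction energies, each with that median and, behind it, the median of how far the bonds have come at its saddle points: this step's own class, 372 steps: -53.4 kcal/mol, 39%; 35 steps of the kind a haloboration of an alkyne, boron and the halogen adding to one side over four centres: -12.2 kcal/mol, 41%; 184 steps of the kind a [1,5]-sigmatropic shift of an acyl group around a cyclopentadiene ring: -2.7 kcal/mol, 49%. Over the steps of this step's class the bond in C4-C7's place is the further along at the saddle point in 0 of every 100, the one in C6-O1's place in 83; in 17 the two are level or no call can be made; in this step C6-O1 is the further along. In this step's class the bonds have come within 3 points of the class's median in eight of ten or more of the steps: so much to allow for on a next step of the class.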